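`C/[CH:8]=[CH:9]/[CH:5]=[CH2:1].O=C1C=C(Cl)C(=O)[CH:4]=[CH:2]1`

Two new carbon-carbon bonds have to be made here: C1-C4 forms and C8-C2 forms. C1 is the methylene end of the diene `[CH2:1]=[CH:5]/[CH:9]=[CH:8]/C` and C8 is the end that carries the methyl group. C4 and C2 are the two carbons of the unsubstituted double bond of the chloroquinone `O=C1[CH:2]=[CH:4]C(=O)C(Cl)=C1`. Inside the diene, C1-C5 drops to a single bond, C9-C8 drops to a single bond, and C5-C9 rises to a double bond. On the quinone side, C4-C2 drops to a single bond. The product is `C[C@@H]1C=CC[C@H]2C(=O)C(Cl)=CC(=O)[C@@H]12`, and the whole change reads `C/[CH:8]=[CH:9]/[CH:5]=[CH2:1].O=C1C=C(Cl)C(=O)[CH:4]=[CH:2]1>>C[C@@H:8]1[CH:9]=[CH:5][CH2:1][C@H:4]2C(=O)C(Cl)=CC(=O)[C@@H:2]12`. At the transition state the reacting atoms form a ring of six atoms, and the approach studied is the exo one.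

How high is the barrier of this step? And which of the several numbers that carry that name is meant?

A convention comes in at this point: the level is ωB97M-V/def2-TZVP//B3LYP-D3(BJ)/def2-SVP in the gas phase and the energies are given in electronic energy, unless something else is named; a barrier is counted from the separated molecules. For the bare saddle point the calculation finds a barrier in electronic energy above the separated molecules at ωB97M-V/def2-TZVP//B3LYP-D3(BJ)/def2-SVP in the gas phase that comes to 14.2 kcal/mol.

Now the kind of energy is changed. With the vibrations at rest counted in, the result is a barrier in electronic energy with zero-point energy above the separated molecules at ωB97M-V/def2-TZVP//B3LYP-D3(BJ)/def2-SVP in the gas phase that comes to 16.2 kcal/mol. The enthalpy of activation is the heat content of the transition state minus that of the starting materials, thermal energy included. For this step it appears as a barrier in enthalpy above the separated molecules at ωB97M-V/def2-TZVP//B3LYP-D3(BJ)/def2-SVP in the gas phase that comes to 15.2 kcal/mol. As for the correction itself, going from electronic energy to enthalpy at B3LYP-D3(BJ)/def2-SVP in the gas phase raises the barrier, counted from the separated molecules, by 1.1 kcal/mol.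

Free energy comes next, and there the computed value is a barrier in free energy (harmonic, 1 atm) above the separated molecules at ωB97M-V/def2-TZVP//B3LYP-D3(BJ)/def2-SVP in the gas phase that comes to 29.9 kcal/mol. On the size of that correction, going from electronic energy to free energy (harmonic, 1 atm) at B3LYP-D3(BJ)/def2-SVP in the gas phase raises the barrier, counted from the separated molecules, by 15.8 kcal/mol. What does another handling of the softest vibrations do? It leads to a barrier in free energy (low modes after Grimme, 1 atm) above the separated molecules at ωB97M-V/def2-TZVP//B3LYP-D3(BJ)/def2-SVP in the gas phase that comes to 30.5 kcal/mol.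

The same structures can also be scored by other methods. Side by side, on the geometries optimised at B3LYP-D3(BJ)/def2-SVP, the saddle point's and those of the minima on both sides, the barrier in electronic energy above the separated molecules in the gas phase comes to 6.7 kcal/mol at B3LYP-D3(BJ)/def2-SVP, 9.7 kcal/mol at M06-2X/6-31G(d), 4.4 kcal/mol at PBE0-D3(BJ)/def2-SVP and 14.2 kcal/mol at ωB97M-V/def2-TZVP. Taking the geometry's own method as the reference, set against B3LYP-D3(BJ)/def2-SVP, M06-2X/6-31G(d)//B3LYP-D3(BJ)/def2-SVP raises the barrier, counted from the separated molecules, by 3.0 kcal/mol, both in electronic energy in the gas phase. For the other functional, set against B3LYP-D3(BJ)/def2-SVP, PBE0-D3(BJ)/def2-SVP//B3LYP-D3(BJ)/def2-SVP lowers the barrier, counted from the separated molecules, by 2.3 kcal/mol, both in electronic energy in the gas phase.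

One choice remains, the standard state. With the soft-mode handling kept, the step has a barrier in free energy (low modes after Grimme, 1 M) above the separated molecules at ωB97M-V/def2-TZVP//B3LYP-D3(BJ)/def2-SVP in the gas phase that comes to 28.6 kcal/mol. With the plain harmonic treatment, it has a barrier in free energy (harmonic, 1 M) above the separated molecules at ωB97M-V/def2-TZVP//B3LYP-D3(BJ)/def2-SVP in the gas phase that comes to 28.0 kcal/mol.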